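Let us put the two molecules on the board: `C=CC[N:9]=[N+:4]=[N-:1]` and `C/[CH:6]=[CH:3]/OC(F)(F)F`. The azide is a chain of three nitrogens, N9, N4 and N1, and the allyl group hangs on N9, leaving N1 as the bare terminal atom. In the alkene two carbons share the double bond: C3 carries the trifluoromethoxy group through its oxygen, and C6 carries a methyl group. Each end of the chain can reach each end of the alkene, and that gives us a fork with two orientations.

We draw one of them as `C=CC[N:9]=[N+:4]=[N-:1].C/[CH:6]=[CH:3]/OC(F)(F)F>>C=CC[N:9]1[N:4]=[N:1][C@H:6](C)[C@H:3]1OC(F)(F)F`. Here N9-C3 forms and N1-C6 forms, and we call this the path with the trifluoromethoxy-bearing carbon at substituted nitrogen. We draw the other as `C=CC[N:9]=[N+:4]=[N-:1].C/[CH:6]=[CH:3]/OC(F)(F)F>>C=CC[N:9]1[N:4]=[N:1][C@@H:3](OC(F)(F)F)[C@@H:6]1C`. Here N9-C6 forms and N1-C3 forms, and this is the path with the trifluoromethoxy-bearing carbon at terminal nitrogen. On both paths N9-N4 drops to a single bond, and so does C3-C6. In each product a ring of five atoms holds the three nitrogens and the two alkene carbons, and the allyl group stays on N9.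

What would we say with only these structures in front of us? The forecaster reasoned that the oxygen on C3 could push electron density through its lone pair into the double bond. It reasoned that this push would make C6 the more nucleophilic end. The forecaster thought that the trifluoromethyl on the oxygen would blunt this donation. The forecaster judged that the alkene would act as the electron-rich partner and that the azide would supply the electrophilic site. To the forecaster, N1 was the end that would most readily accept electron density from a nucleophilic carbon. The forecaster argued that N9 would be the more nucleophilic end of the dipole and that it would prefer C3, the carbon best able to tolerate positive character. The forecaster expected that pairing C6 with N9 would be a mismatch and that it would raise the barrier. The forecaster expected that the path bonding C3 to N9 would have the lower barrier.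

The setting, unless another is named: electronic energy, ωB97M-V/def2-TZVP//B3LYP-D3(BJ)/def2-SVP, the gas phase, with a barrier measured from the separated molecules. The blind forecast that the trifluoromethoxy-bearing carbon at substituted nitrogen path would have the lower barrier does not hold: the barrier in electronic energy above the separated molecules at ωB97M-V/def2-TZVP//B3LYP-D3(BJ)/def2-SVP in the gas phase on the trifluoromethoxy-bearing carbon at terminal nitrogen path, 23.0 kcal/mol, and that on the trifluoromethoxy-bearing carbon at substituted nitrogen path, 22.1 kcal/mol, are about the same.

Let us walk to each saddle point and look at the bonds. The bond orders are of Wiberg's kind, in the IAO basis, at B3LYP-D3(BJ)/def2-SVP. On either path the reacting atoms form a ring of five atoms at the transition state.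

Take the orientation that joins N9 to C3. N9-C3 at the transition state of the trifluoromethoxy-bearing carbon at substituted nitrogen path, 2.14 Å, and N1-C6, 2.13 Å, are about the same.

Now the orientation that joins N9 to C6. N1-C3 at the transition state of the trifluoromethoxy-bearing carbon at terminal nitrogen path, 2.15 Å, is longer than N9-C6, 2.11 Å. At the transition state of the trifluoromethoxy-bearing carbon at terminal nitrogen path, N9-C6 and N1-C3 are about equally far along.

We set the two saddle points against each other in energy. The barrier in electronic energy above the separated molecules at ωB97M-V/def2-TZVP//B3LYP-D3(BJ)/def2-SVP in the gas phase of the trifluoromethoxy-bearing carbon at substituted nitrogen path and that of the trifluoromethoxy-bearing carbon at terminal nitrogen path lie 0.9 kcal/mol apart, which counts as about the same. The trifluoromethoxy-bearing carbon at substituted nitrogen path and the trifluoromethoxy-bearing carbon at terminal nitrogen path lie too close to name a winner.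

What can we say about the two transition states side by side? How far have the forming bonds come? The mean share of their change in bond order that the two forming bonds have made at the transition state of the trifluoromethoxy-bearing carbon at terminal nitrogen path, 36%, and that at the transition state of the trifluoromethoxy-bearing carbon at substituted nitrogen path, 34%, are about the same. On position along the path, the transition state is early in both paths. And how evenly do the two forming bonds move? The synchronicity at the transition state of the trifluoromethoxy-bearing carbon at substituted nitrogen path, 0.91, is smaller than that at the transition state of the trifluoromethoxy-bearing carbon at terminal nitrogen path, 1.00.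

Look now at the two ring products, `C=CCN1N=N[C@H](C)[C@H]1OC(F)(F)F` and `C=CCN1N=N[C@@H](OC(F)(F)F)[C@@H]1C`. The reaction energy in electronic energy between the separate, relaxed molecules of the two sides at ωB97M-V/def2-TZVP//B3LYP-D3(BJ)/def2-SVP in the gas phase on the trifluoromethoxy-bearing carbon at terminal nitrogen path, -32.2 kcal/mol, is higher than that on the trifluoromethoxy-bearing carbon at substituted nitrogen path, -35.5 kcal/mol. The same two saddle points also carry a second pair of barriers: the barrier in electronic energy above the separated molecules at B3LYP-D3(BJ)/def2-SVP in the gas phase on the trifluoromethoxy-bearing carbon at terminal nitrogen path, 16.2 kcal/mol, is higher than that on the trifluoromethoxy-bearing carbon at substituted nitrogen path, 14.8 kcal/mol.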